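`CC(=O)/[CH:6]=[N+:5](/C)[O-:4].CO[C:8]#[CH:1]>>CO[C:8]1=[CH:1][O:4][N:5](C)[C@@H:6]1C(C)=O`

`CC(=O)/[CH:6]=[N+:5](/C)[O-:4].CCO[C:8]#[CH:1]>>CCO[C:8]1=[CH:1][O:4][N:5](C)[C@@H:6]1C(C)=O`

Taken from left to right as drawn, each of the two reactions is a 1,3-dipolar cycloaddition of a nitrone to an alkyne.

The single change between the two structures lies in the alkoxy group on C8: the methoxy member carries a methoxy group there, the ethoxy member an ethoxy group. On the left-hand side of each reaction stand two separate molecules. One is the nitrone, common to both members, in which C6 bears an acetyl group and a double bond to N5, while N5 bears a methyl group, a formal positive charge and O4 with a formal negative charge. The other is a terminal alkyne, with a triple bond C8-C1, a hydrogen on C1 and the alkoxy group on C8. The right-hand side of each reaction is one molecule with a five-membered ring of C8, C1, O4, N5 and C6, and the formal charges are gone. Two bonds are new: C6-C8 and O4-C1. The drawing shows no bond lost outright; C6-N5 drops to a single bond, and C8-C1 drops to a double bond. On both sides the oxygen of the alkoxy group is attached to C8, an atom whose bonds change. The methyl group of the methoxy member and the ethyl group of the ethoxy member are bonded to that oxygen, further off from C8.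

What is compared throughout is the electronic reaction energy in the gas phase; one definition serves both members: right-hand side less left-hand side, taken between the separate, relaxed molecules of the two sides; the same structures, those optimised at B3LYP-D3(BJ)/def2-SVP, are used at both levels; lower means more negative or less positive, and a lower member is named only where the two differ by more than 1.0 kcal/mol.

At M06-2X/def2-TZVP, -49.8 kcal/mol is computed as the reaction energy of the methoxy member, -48.5 kcal/mol as that of the ethoxy member: a difference of 1.3 kcal/mol, and the methoxy member lies lower.

The methoxy member's reaction energy at ωB97M-V/def2-TZVP amounts to -52.9 kcal/mol, the ethoxy member's to -51.9 kcal/mol, 1.0 kcal/mol from each other: no lower member is named.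

Subtracting the methoxy member's reaction energy from the ethoxy member's gives the energy of a formal exchange: the ethoxy member's reaction forwards, the methoxy member's backwards.

As the level changes, the methoxy member's reaction energy shifts by -3.1 kcal/mol, the ethoxy member's by -3.4 kcal/mol; the difference between the two changes by 0.3 kcal/mol, from +1.3 kcal/mol to +1.0 kcal/mol.

In this class, where 474 pairs of 451 reactions are counted, a reaction energy shifts by 2.8 kcal/mol in the median, a difference by 0.3 kcal/mol (sizes only); eight in ten differences change by 0.6 kcal/mol at most; a lower member can be named at M06-2X/def2-TZVP in 319 pairs: at ωB97M-V/def2-TZVP the same member is lower in 298, the other in none, and the call is too close in 21; this pair was itself counted for the class.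

Given a further pair from this class, the difference at ωB97M-V/def2-TZVP can be put equal to the one at M06-2X/def2-TZVP, a rule that is off by 0.6 kcal/mol or less eight times out of ten; in 298 of the 319 ranked pairs the lower member stays the same; single reaction energies are shifted at least twice as much, 2.8 kcal/mol against 0.3 kcal/mol in the median; the accuracy of either level is not what these counts test.

This pair: a change of 0.3 kcal/mol in the difference, within the 0.6 kcal/mol that covers eight pairs in ten; the ranking that can be given at M06-2X/def2-TZVP, with the methoxy member lower, is too close to call at ωB97M-V/def2-TZVP.

How often such an estimate holds was counted on some computed cases of the class; for further cases it may hold less often.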